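You want the bonds that have to be made and broken, named by their atom labels, and you read them off this reaction: `COC(=O)[C@@H]1C[C@@:7]2(C(=O)OC)[CH:9]=[CH:1][C@@H:5]1[O:2][C:6]2=O>>COC(=O)[C@@H]1C[C:7](C(=O)OC)=[CH:9][CH:1]=[CH:5]1.O=[C:6]=[O:2]`. The step drawn here, read from left to right, is a retro-Diels-Alder loss of carbon dioxide from the bicyclic adduct of a 2-pyrone and an alkene. Which bonds have to break? C7-C6 and C5-O2. And which have to form between atoms that start apart? None: every other change is a change of order along a bond already drawn. Now look at the reactant. Its carbon ring runs from C7 to C9, on to C1 and C5, then through a carbon bearing a methyl ester group and a methylene carbon, back to C7. C9 and C1 are joined by the one double bond of that ring, and each carries one hydrogen. What bridges the ring? O2 and C6: C5 is bonded to O2, O2 to C6, and C6 to C7, with a carbonyl oxygen on C6. What sits on the two ring carbons that lose the bridge? C7 carries a methyl ester group and no hydrogen; C5 carries one hydrogen. Next, the bonds that change order. C9-C1 drops to a single bond. C7-C9 rises to a double bond, and C1-C5 rises to a double bond. O2-C6 rises to a double bond. Which molecules come out? One is the cyclohexadiene `COC(=O)C1=CC=C[C@H](C(=O)OC)C1`. The other is carbon dioxide, `O=[C:6]=[O:2]`, made of C6, O2 and the carbonyl oxygen of C6. The level is B3LYP-D3(BJ)/def2-SVP throughout, and the kind of energy is electronic; no structure was relaxed in a solvent model: each such model acts on the gas-phase geometries as they are; a barrier is counted from the reactant at its lowest located minimum. In the gas phase this step's barrier is 28.6 kcal/mol; in a conductor-like polarizable continuum model of toluene it is 27.8 kcal/mol; the shift with the change of medium is -0.8 kcal/mol. Among the steps counted for the class, 400 in all, the barrier shifts by a median of -0.9 kcal/mol, in eight of ten steps by -1.2 kcal/mol to -0.3 kcal/mol; this step belongs to those counted and lies within that span. When a further step of the class is taken up, take 0.9 kcal/mol off the value in the gas phase, and the result estimates that step's barrier in the conductor-like model of toluene; that estimate has a margin of 0.6 kcal/mol, the farthest that the span runs from its median; no error of a continuum model is in that margin, only the spread of the shift; at 0.6 kcal/mol the margin is over half of the median's 0.9 kcal/mol: the rule says which way the barrier shifts rather than how far. On the present step 28.6 kcal/mol less 0.9 kcal/mol comes out at 27.7 kcal/mol; in the conductor-like model of toluene the calculation finds 27.8 kcal/mol, a distance of 0.1 kcal/mol, inside the margin; without the 0.9 kcal/mol of the rule the gap is 0.8 kcal/mol. B3LYP-D3(BJ)/def2-SVP puts this step's gas-phase barrier too low: on the same geometries ωB97M-V/def2-TZVP gives 35.9 kcal/mol.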